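`C=C/[CH:6]=[N+:2](/C)[O-:7].c1ccc(C[C:3]#[CH:5])nc1`

Five atoms, C6, N2, O7, C3 and C5, make up the ring of reacting atoms at the saddle point of this step: `C=C/[CH:6]=[N+:2](/C)[O-:7].c1ccc(C[C:3]#[CH:5])nc1>>C=C[C@@H:6]1[N:2](C)[O:7][C:3](Cc2ccccn2)=[CH:5]1`. The step drawn here, read from left to right, is a 1,3-dipolar cycloaddition of a nitrone to an alkyne.

Start with the left side. C6 is double-bonded to N2 and carries a vinyl group. N2 carries a methyl group and O7, with a positive formal charge on N2 and a negative one on O7. The other partner has a carbon-carbon triple bond at the end of the molecule: C5 is the end carbon with its hydrogen, and C3 carries a methylene group linked to a pyridine ring. Two bonds form, C6-C5 and O7-C3. C6-N2 drops to a single bond, and C5-C3, drawn triple on the left, is drawn double on the right. The vinyl group stays on C6, and the methylene group with its pyridine ring stays on C3.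

The saddle point and the minima on both sides were optimised at B3LYP-D3(BJ)/def2-SVP, in gas phase. Every other level here is a single point on those geometries. A barrier always comes with a level attached, and that raises plain questions for anyone planning this reaction. How high is the barrier at the level that found the structures? What do the other two levels give? How far do their values stand from the first one?

Unless the sentence names something else, read every energy as electronic energy at B3LYP-D3(BJ)/def2-SVP in the gas phase and every barrier as measured from the separated molecules. For the step as optimised, the calculation shows a barrier that comes to 10.1 kcal/mol above the separated molecules, in electronic energy at B3LYP-D3(BJ)/def2-SVP in the gas phase. With the basis set exchanged, the next level, on the same geometries, brings a barrier that comes to 9.3 kcal/mol above the separated molecules, in electronic energy at B3LYP-D3(BJ)/6-31G(d)//B3LYP-D3(BJ)/def2-SVP in the gas phase. The third level, with another functional and another basis set and again on those geometries, comes out with a barrier that comes to 13.5 kcal/mol above the separated molecules, in electronic energy at PBE0-D3(BJ)/def2-TZVP//B3LYP-D3(BJ)/def2-SVP in the gas phase.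

Now the two ends of the step, taken in the same sequence. The optimised structures carry a -44.1 kcal/mol reaction energy between the separate, relaxed molecules of the two sides, in electronic energy at B3LYP-D3(BJ)/def2-SVP in the gas phase. The next level, on the same geometries, has a -45.7 kcal/mol reaction energy between the separate, relaxed molecules of the two sides, in electronic energy at B3LYP-D3(BJ)/6-31G(d)//B3LYP-D3(BJ)/def2-SVP in the gas phase. The third level, on those geometries too, has a -45.5 kcal/mol reaction energy between the separate, relaxed molecules of the two sides, in electronic energy at PBE0-D3(BJ)/def2-TZVP//B3LYP-D3(BJ)/def2-SVP in the gas phase.

Back to the barrier, and to the distance of each of the other two levels from the starting value. With B3LYP-D3(BJ)/def2-SVP as the reference, B3LYP-D3(BJ)/6-31G(d)//B3LYP-D3(BJ)/def2-SVP moves the barrier, counted from the separated molecules, by no more than 0.8 kcal/mol, in electronic energy in the gas phase: the two values count as about the same. With B3LYP-D3(BJ)/def2-SVP as the reference, PBE0-D3(BJ)/def2-TZVP//B3LYP-D3(BJ)/def2-SVP gives a barrier, counted from the separated molecules, that is 3.4 kcal/mol higher, in electronic energy in the gas phase.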